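Could you walk me through what happens when this azide meets this alkyne?

Gladly, and we start from the drawing alone: `Fc1cccc([N:2]=[N+:3]=[N-:1])c1.C[C:8]#[C:9]C(F)F>>C[c:8]1[n:2](-c2cccc(F)c2)[n:3][n:1][c:9]1C(F)F`. Take the azide first, `[N-:1]=[N+:3]=[N:2]c1cccc(F)c1`. Its three nitrogens form a chain, N2, N3, N1, and N2-N3 and N3-N1 are drawn as double bonds. N2 is the atom that carries the fluorophenyl ring, and on that ring the fluorine stands meta to N2. N3 is the middle nitrogen, with the formal positive charge. N1 is the end nitrogen, with the formal negative charge.

Now the alkyne, `C[C:8]#[C:9]C(F)F`. Its two carbons, C8 and C9, are joined by a triple bond. C8 carries a methyl group. C9 carries a difluoromethyl group, a carbon with two fluorines and one hydrogen.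

Next comes the other side of the arrow, `C[c:8]1[c:9](C(F)F)[n:1][n:3][n:2]1-c1cccc(F)c1`. This molecule holds a ring of five atoms. Going round it we meet C8, N2, N3, N1 and C9. Two bonds form, N2-C8 and N1-C9. The methyl group on C8 and the fluorophenyl ring on N2 are neighbours in the drawn product, and the difluoromethyl group on C9 stands next to N1.

The step drawn here, read from left to right, is a 1,3-dipolar cycloaddition of an azide to an alkyne.

Now we follow the atoms along the path, and two conventions come in here. For all that comes, unless the sentence names something else, read every energy as electronic energy at B3LYP-D3(BJ)/def2-SVP in the gas phase and every barrier as measured from the complex of the two partners. Also, bond orders are Wiberg bond orders in the IAO basis.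

Watch N2-C8 and N1-C9: at 25% of the stretch of the path in which the bonds change, the electronic energy at B3LYP-D3(BJ)/def2-SVP in the gas phase is 20.5 kcal/mol above the complex of the two partners, with N2-C8 at 2.32 Å (bond order 0.20), N1-C9 at 2.15 Å (0.27).

Where does the transition state lie? The transition state is reached at 29% of the stretch of the path in which the bonds change.

How high is the barrier? The calculation gives a barrier of 20.7 kcal/mol in electronic energy above the complex of the two partners at B3LYP-D3(BJ)/def2-SVP in the gas phase. Beside it stands a barrier of 23.8 kcal/mol in electronic energy above the complex of the two partners at ωB97M-V/def2-TZVP//B3LYP-D3(BJ)/def2-SVP in the gas phase.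

How far have the forming bonds come at the transition state? The two forming bonds have made 21% of their change in bond order at the transition state, on average: by that measure (under 40% early, over 60% late) it is early; where it lies on the way, in per cent of the stretch, is another measure.

The path runs in one stage.

Look once more at N2-C8 and N1-C9: at 77% of the stretch of the path in which the bonds change, the electronic energy at B3LYP-D3(BJ)/def2-SVP in the gas phase is 17.4 kcal/mol below the complex of the two partners, with N2-C8 at 1.76 Å (bond order 0.88), N1-C9 at 1.48 Å (1.09).

Mind you, the path goes on beyond the point at 77% of that stretch: the energy there is still 48.0 kcal/mol above the minimum at the product end of the path. The step has a reaction energy of -65.4 kcal/mol in electronic energy between the minima at the two ends of the path at B3LYP-D3(BJ)/def2-SVP in the gas phase.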